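Start with what you can read off the drawing, the groups on and next to the reacting atoms: `O=[C:7]=[CH:5]Cl.C[C:9](F)=[C:8]=O>>C[C@@:9]1(F)[C:7](=O)[C@@H:5](Cl)[C:8]1=O`. The step drawn here, read from left to right, is a [2+2] cycloaddition of two ketenes to a cyclobutane-1,3-dione.

Take the molecule on the left, `O=[C:7]=[CH:5]Cl`. What does it carry? C7 is its carbonyl carbon, double-bonded to oxygen on one side and to C5 on the other. C5 is the terminal carbon, and it bears one hydrogen and one chlorine. Now look at the partner, `C[C:9](F)=[C:8]=O`. Here C8 is the carbonyl carbon, double-bonded to oxygen and to C9. C9 is the terminal carbon, and you will find no hydrogen on it: it bears a methyl group and a fluorine.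

Which bonds have to change? Two new bonds join the molecules. C5-C8 forms, between the carbon bearing chlorine and the carbonyl carbon of the partner. C7-C9 forms, between the carbon bearing fluorine and the carbonyl carbon of the chlorine-bearing ketene. Inside each ketene, a carbon-carbon double bond is involved: C5-C7 drops to a single bond, and C9-C8 drops to a single bond. And the two carbon-oxygen double bonds? They are drawn on both sides of the arrow, at C7 and at C8.

What is new in the product, `C[C@@:9]1(F)[C:7](=O)[C@@H:5](Cl)[C:8]1=O`? It has a four-membered ring of carbon atoms, in the sequence C5, C7, C9, C8, with the two carbonyl carbons opposite each other. C5 now bears hydrogen and chlorine as a ring carbon, C9 bears methyl and fluorine as a ring carbon, and each of the two is drawn with a defined configuration.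

The geometries come from B3LYP-D3(BJ)/def2-SVP; the barriers, electronic energies in the gas phase, count from the separated molecules. This step's barrier is 3.2 kcal/mol at B3LYP-D3(BJ)/def2-SVP and 6.4 kcal/mol at B3LYP-D3(BJ)/def2-TZVP: it moves by +3.2 kcal/mol. The class's own record, 99 steps computed alike: a median move of +3.0 kcal/mol, eight of ten from +1.7 kcal/mol to +4.0 kcal/mol: this step lies inside that span. Add the class's median to a barrier at B3LYP-D3(BJ)/def2-SVP: in eight of ten or more of these steps the sum lay within 1.3 kcal/mol of the barrier at B3LYP-D3(BJ)/def2-TZVP; on a next step of the class allow for as much. For this step the sum is 6.2 kcal/mol and the barrier at B3LYP-D3(BJ)/def2-TZVP 6.4 kcal/mol: 0.2 kcal/mol apart, within the allowance; taken as it is, the barrier at B3LYP-D3(BJ)/def2-SVP misses that at B3LYP-D3(BJ)/def2-TZVP by 3.2 kcal/mol; this step is itself among the 99 steps counted.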